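`O=[C:8]1[C@H:6]2[C:3](c3ccccc3)=[CH:2][C@@H:7]([O:4]1)[CH:1]=[C:10]2C(F)(F)F>>O=[C:8]=[O:4].FC(F)(F)[c:10]1[cH:6][c:3](-c2ccccc2)[cH:2][cH:7][cH:1]1`

`CO[C:10]1=[CH:1][C@@H:7]2[CH:2]=[C:3](c3ccccc3)[C@H:6]1[C:8](=O)[O:4]2>>O=[C:8]=[O:4].CO[c:10]1[cH:6][c:3](-c2ccccc2)[cH:2][cH:7][cH:1]1`

Each of the two reactions drawn here, read from left to right, is a retro-Diels-Alder loss of carbon dioxide from the bicyclic adduct of a 2-pyrone and an alkyne.

The single change between the two structures is the group on C10: the trifluoromethyl member carries a trifluoromethyl group there, attached through its carbon, and the methoxy member carries a methoxy group, attached through its oxygen. The rest of the skeleton is the same in both. Each reactant is a bicyclic lactone with two bridgehead carbons, C6 and C7, joined by three bridges: the alkene carbons C3 and C2, the alkene carbons C10 and C1, and the lactone unit made of the carbonyl carbon C8 and the ring oxygen O4. A phenyl group stands on C3 in both members.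

In both reactions two bonds break, C6-C8 and C7-O4, and no new bond forms between separate atoms. C8 departs with its carbonyl oxygen and with O4 as carbon dioxide, in which O4-C8 rises to a double bond. The remaining ring carbons, C1, C2, C3, C6, C7 and C10, make up a benzene ring, in which C6-C3, C6-C10, C2-C7 and C7-C1 gain double-bond character.

The varied group stands on neither breaking bond. C10 is bonded directly to C6, an end of the breaking C6-C8 bond, and lies two bonds from C7 by way of C1. The products are carbon dioxide and a biphenyl, whose substituted ring has C6 as the carbon between C10, bearing the varied group, and C3, bearing the phenyl group.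

Every barrier below is an electronic energy in the gas phase; the energies at both levels rest on the geometries optimised at B3LYP-D3(BJ)/def2-SVP; a gap is called only where it is larger than 1.0 kcal/mol; both members' barriers are counted from the reactant at its lowest located minimum.

The trifluoromethyl member comes to a barrier of 14.8 kcal/mol at B3LYP/def2-SVP, the methoxy member to one of 12.3 kcal/mol; the gap is 2.5 kcal/mol, and the lower barrier is the methoxy member's.

At B3LYP-D3(BJ)/def2-SVP the barrier is 14.0 kcal/mol for the trifluoromethyl member and 11.5 kcal/mol for the methoxy member, a gap of 2.5 kcal/mol with the methoxy member as the lower.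

Set against B3LYP/def2-SVP, B3LYP-D3(BJ)/def2-SVP moves the trifluoromethyl member's barrier by -0.8 kcal/mol and the methoxy member's by -0.8 kcal/mol; the gap, the methoxy member's barrier less the trifluoromethyl member's, stays at -2.5 kcal/mol: unchanged to the tenth.

For the 329 pairs counted in this class, which 247 reactions make up, 0.3 kcal/mol is the median size of a barrier's move and 0.1 kcal/mol that of a gap's; eight of ten gaps move by 0.3 kcal/mol or less; the order that is called at B3LYP/def2-SVP, in 126 pairs, stands at B3LYP-D3(BJ)/def2-SVP in 116, is turned round in none and is too close to call in 10; the class's count takes in this pair too.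

As for a further pair of this class, carry the gap over from B3LYP/def2-SVP to B3LYP-D3(BJ)/def2-SVP unchanged and allow 0.3 kcal/mol, which covers eight cases of ten; the barriers themselves move at least twice as far: 0.3 kcal/mol in the median against 0.1 kcal/mol; the 0.3 kcal/mol comes from the spread of the gaps' moves and says nothing of the error of either level.

Worked on this pair: a move of 0.0 kcal/mol, within the allowance of 0.3 kcal/mol; the pair's order holds: the methoxy member has the lower barrier at B3LYP/def2-SVP and at B3LYP-D3(BJ)/def2-SVP.

How often such an estimate holds was counted on some computed cases of the class; for further cases it may hold less often.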